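`COC(=O)[N:3]=[N+:9]=[N-:1].CC(C)(C)[C:8]#[C:7]C`

I start with the ring of reacting atoms at the saddle point: five atoms, N3, N9, N1, C7 and C8, in `COC(=O)[N:3]=[N+:9]=[N-:1].CC(C)(C)[C:8]#[C:7]C>>COC(=O)[n:3]1[n:9][n:1][c:7](C)[c:8]1C(C)(C)C`. N3 carries the ester group. N1 is the far end of the nitrogen chain, and N9 stands between them. C8 carries the tert-butyl group. C7 carries the methyl group. Two bonds form: N3-C8 and N1-C7. As drawn, from left to right, this step is a 1,3-dipolar cycloaddition of an azide to an alkyne.

I need a height for this step, and I need to see how it reads at each level. The saddle point and the minima on both sides were optimised at B3LYP-D3(BJ)/def2-SVP in gas phase. Every other level is a single point on those structures. How high is the barrier at the level of the optimisation? What does each single point give for the barrier and for the reaction energy? How far does each barrier lie from the reference?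

I fix the convention now: unless the sentence names something else, read every energy as electronic energy at B3LYP-D3(BJ)/def2-SVP in the gas phase and every barrier as measured from the complex of the two partners. I begin at the level of the optimisation, where the calculation gives a 21.2 kcal/mol barrier at B3LYP-D3(BJ)/def2-SVP in the gas phase, in electronic energy, above the complex of the two partners. The whole step comes with a -52.4 kcal/mol reaction energy at B3LYP-D3(BJ)/def2-SVP in the gas phase, in electronic energy, between the minima at the two ends of the path. That pair is my reference.

I keep the reference's functional and take its other basis set. This single point yields a 19.2 kcal/mol barrier at B3LYP-D3(BJ)/6-31G(d)//B3LYP-D3(BJ)/def2-SVP in the gas phase, in electronic energy, above the complex of the two partners. For the step I write down a -54.0 kcal/mol reaction energy at B3LYP-D3(BJ)/6-31G(d)//B3LYP-D3(BJ)/def2-SVP in the gas phase, in electronic energy, between the minima at the two ends of the path. With B3LYP-D3(BJ)/def2-SVP as the reference, B3LYP-D3(BJ)/6-31G(d)//B3LYP-D3(BJ)/def2-SVP gives a barrier, counted from the complex of the two partners, that is 2.0 kcal/mol lower, in electronic energy in the gas phase.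

Now I turn to a second functional, with three basis sets in turn. I begin with a 24.7 kcal/mol barrier at M06-2X/6-31G(d)//B3LYP-D3(BJ)/def2-SVP in the gas phase, in electronic energy, above the complex of the two partners. Beside it stands a -58.0 kcal/mol reaction energy at M06-2X/6-31G(d)//B3LYP-D3(BJ)/def2-SVP in the gas phase, in electronic energy, between the minima at the two ends of the path. With B3LYP-D3(BJ)/def2-SVP as the reference, M06-2X/6-31G(d)//B3LYP-D3(BJ)/def2-SVP gives a barrier, counted from the complex of the two partners, that is 3.5 kcal/mol higher, in electronic energy in the gas phase.

Next basis set. Here I get a 26.4 kcal/mol barrier at M06-2X/6-311+G(d,p)//B3LYP-D3(BJ)/def2-SVP in the gas phase, in electronic energy, above the complex of the two partners. The step carries a -52.5 kcal/mol reaction energy at M06-2X/6-311+G(d,p)//B3LYP-D3(BJ)/def2-SVP in the gas phase, in electronic energy, between the minima at the two ends of the path. With B3LYP-D3(BJ)/def2-SVP as the reference, M06-2X/6-311+G(d,p)//B3LYP-D3(BJ)/def2-SVP gives a barrier, counted from the complex of the two partners, that is 5.2 kcal/mol higher, in electronic energy in the gas phase.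

Third basis set. I note a 27.9 kcal/mol barrier at M06-2X/def2-TZVP//B3LYP-D3(BJ)/def2-SVP in the gas phase, in electronic energy, above the complex of the two partners. With it goes a -50.5 kcal/mol reaction energy at M06-2X/def2-TZVP//B3LYP-D3(BJ)/def2-SVP in the gas phase, in electronic energy, between the minima at the two ends of the path. With B3LYP-D3(BJ)/def2-SVP as the reference, M06-2X/def2-TZVP//B3LYP-D3(BJ)/def2-SVP gives a barrier, counted from the complex of the two partners, that is 6.7 kcal/mol higher, in electronic energy in the gas phase.

One functional remains, with one basis set. I read off a 25.1 kcal/mol barrier at ωB97M-V/def2-TZVP//B3LYP-D3(BJ)/def2-SVP in the gas phase, in electronic energy, above the complex of the two partners. The two ends of the path are separated by a -54.5 kcal/mol reaction energy at ωB97M-V/def2-TZVP//B3LYP-D3(BJ)/def2-SVP in the gas phase, in electronic energy, between the minima at the two ends of the path. With B3LYP-D3(BJ)/def2-SVP as the reference, ωB97M-V/def2-TZVP//B3LYP-D3(BJ)/def2-SVP gives a barrier, counted from the complex of the two partners, that is 3.9 kcal/mol higher, in electronic energy in the gas phase.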